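A forecaster given only the structures, the bonds that change, the level and the medium sees the connectivity of the two partners and none of the numbers of the calculation. The reaction as drawn is `C1(C)C(=O)O/C(=C/CCC[N:9]2[C@H](CCC2)CC(OC)=O)C=1.[Cl:5][CH2:7]C(NC)=O>>CNC(=O)[CH2:7][N@+:9]1(CCC/C=C2\C=C(C)C(=O)O2)CCC[C@@H]1CC(=O)OC.[Cl-:5]`. As drawn, the step is a substitution of halide by a tertiary amine. N9 is the ring nitrogen of the substrate and carries three carbon substituents, two of them within its five-membered ring. C7 is the methylene carbon of the chloroacetamide, bonded to the amide carbonyl carbon and to Cl5. Two bonds change: N9-C7 forms and C7-Cl5 breaks. In the product, N9 bears four carbon substituents and a formal positive charge, and Cl5 is chloride.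

The forecaster reasoned that two neutral partners would become an ion pair. It argued that only the partners themselves could stabilise the separating charge. The forecaster thought that the amide carbonyl next to C7 would activate that carbon and lower the barrier. The amide hydrogen on nitrogen was thought to bind weakly to the departing chloride, which should help further. The ester or lactone carbonyl might offer dipolar stabilisation of the growing ammonium charge. Against this, the forecaster judged that the substituted nitrogen and its branched neighbour would make the approach to C7 harder. Binding between the two reactants should also count partly against the barrier. The forecaster concluded on one value for the barrier from these effects. The forecaster reasoned that separating charge would require C7-Cl5 to stretch well beyond its normal length. The weak contact to chloride should favour this stretching. The forecaster expected N9-C7 to remain clearly longer than a finished ammonium bond, given the activated carbon and the hindered approach.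

Both energies and geometries stem from OrbMol v2, a neural network potential. Energies are gas-phase electronic energy, counted from the complex of both partners, where nothing else is named. For this step the calculation yields a barrier that comes to 30.2 kcal/mol. The blind guess of 21.0 kcal/mol for the barrier lies 9.2 kcal/mol under the calculated value. The path was followed from a single starting conformer.

The geometry comes next. Around C7, the computed structure shows N9-C7-Cl5 at 169° in the transition state. Wiberg bond orders and charges were computed with GFN2-xTB. The two changing bonds carry a bond order of 0.35 for N9-C7 in the transition structure and a bond order of 0.50 for C7-Cl5. The breaking bond shows C7-Cl5 measuring 1.79 Å at the path's reactant end and C7-Cl5 at 2.33 Å at the saddle. The guess of 2.35 Å for C7-Cl5 is 0.02 Å longer than the calculated value. Concerning the forming bond, the structures show an N9-C7 distance of 1.51 Å at the path's product end and N9-C7 at 2.04 Å in the transition structure. The guess of 2.05 Å for N9-C7 is 0.01 Å longer than the calculated value. The potential was trained to match ωB97M-V/def2-TZVPD.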